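Notes to self on `N/[N:4]=[C:9](\N)[O:3][CH2:2]O>>N[N:4]([C:9](N)=[O:3])[CH2:2]O`. Start with what is drawn. In `N/[N:4]=[C:9](\N)[O:3][CH2:2]O` the carbon C9 carries an amino group, is double-bonded to N4, and is single-bonded to O3. N4 bears an amino group of its own. O3 is the bridge to the methylene carbon C2, and C2 also holds a hydroxyl group. In `N[C:9](=[O:3])[N:4](N)[CH2:2]O` the hydroxymethyl group sits on N4, and O3 is a carbonyl oxygen on C9.

Reading the two drawings against each other gives the bond changes. C2-N4 forms. C2-O3 breaks. C9-O3 rises to a double bond, and C9-N4 drops to a single bond. The methylene carbon is handed from the oxygen to the nitrogen, across C9, inside one molecule. At the saddle point the reacting atoms C2, O3, C9 and N4 form a ring of four atoms.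

The saddle point and the minima on both sides were optimised once only, at B3LYP-D3(BJ)/def2-SVP; every other level named below is a single point on those same structures. Convention for these notes: the level is B3LYP-D3(BJ)/def2-SVP in the gas phase and the energies are given in electronic energy, unless something else is named; a barrier is counted from the minimum at the reactant end of the path.

Questions to keep open while reading on. How high is the climb through that ring? How does the number differ when the energy is evaluated again at each of the other levels? What does the dispersion term contribute?

Barriers, one level after another. At the geometry's own level the step has a barrier of 40.0 kcal/mol in electronic energy above the minimum at the reactant end of the path at B3LYP-D3(BJ)/def2-SVP in the gas phase. With the dispersion term left out, the calculation gives a barrier of 40.6 kcal/mol in electronic energy above the minimum at the reactant end of the path at B3LYP/def2-SVP//B3LYP-D3(BJ)/def2-SVP in the gas phase. Next level in the row: a barrier of 48.2 kcal/mol in electronic energy above the minimum at the reactant end of the path at M06-2X/def2-TZVP//B3LYP-D3(BJ)/def2-SVP in the gas phase. The fourth entry is a barrier of 44.7 kcal/mol in electronic energy above the minimum at the reactant end of the path at ωB97M-V/def2-TZVP//B3LYP-D3(BJ)/def2-SVP in the gas phase.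

Reaction energies, same order. The geometry's own level yields a -25.8 kcal/mol reaction energy in electronic energy between the minima at the two ends of the path at B3LYP-D3(BJ)/def2-SVP in the gas phase. The single points come out as a -24.5 kcal/mol reaction energy in electronic energy between the minima at the two ends of the path at B3LYP/def2-SVP//B3LYP-D3(BJ)/def2-SVP in the gas phase, then a -22.8 kcal/mol reaction energy in electronic energy between the minima at the two ends of the path at M06-2X/def2-TZVP//B3LYP-D3(BJ)/def2-SVP in the gas phase. For the remaining level the value is a -23.6 kcal/mol reaction energy in electronic energy between the minima at the two ends of the path at ωB97M-V/def2-TZVP//B3LYP-D3(BJ)/def2-SVP in the gas phase.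

Now the shifts of the barrier, again in that order. On the dispersion term: at B3LYP-D3(BJ)/def2-SVP, in electronic energy, the D3(BJ) dispersion term moves the barrier, counted from the minimum at the reactant end of the path, by 0.6 kcal/mol, which counts as about the same. For the next level, set against B3LYP-D3(BJ)/def2-SVP, M06-2X/def2-TZVP//B3LYP-D3(BJ)/def2-SVP raises the barrier, counted from the minimum at the reactant end of the path, by 8.2 kcal/mol, both in electronic energy in the gas phase. And finally, set against B3LYP-D3(BJ)/def2-SVP, ωB97M-V/def2-TZVP//B3LYP-D3(BJ)/def2-SVP raises the barrier, counted from the minimum at the reactant end of the path, by 4.7 kcal/mol, both in electronic energy in the gas phase.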